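How far has each of the two new bonds come at the transition state of this step, and how high does that point lie? The step is drawn as `C[C:4]1=[CH:1][CH:7]=[CH:3]C1.c1coc(C[CH:9]=[O:6])n1>>C[C@:4]12C[C@H:3]([CH:7]=[CH:1]1)[C@@H:9](Cc1ncco1)[O:6]2`. The step drawn here, read from left to right, is a hetero-Diels-Alder reaction of a diene with a heterodienophile. Partner A is `C[C:4]1=[CH:1][CH:7]=[CH:3]C1`, which bears C1, C3, C4 and C7, and partner B is `[O:6]=[CH:9]Cc1ncco1`, which bears O6 and C9. Partner A is a five-membered carbon ring in which C1-C4 and C3-C7 are drawn double and C7-C1 single. C4 carries a methyl group, C3 carries a hydrogen, and a ring methylene group joins C3 to C4. Partner B is an aldehyde: C9 carries a hydrogen, the doubly bonded O6 and a methylene group leading to an oxazole ring. The drawing joins C3 to C9 and C4 to O6, so two bonds form, C3-C9 and C4-O6. C9-O6, C1-C4 and C3-C7 each drop to a single bond, and C7-C1 rises to a double bond. The two ends of the diene differ, and so do the two ends of the carbonyl group: are the new bonds equally developed at the saddle point?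

The reacting atoms form a ring of six atoms at the transition state, which is exo. The optimised saddle point has lengths of 1.94 Å for C3-C9 and 2.15 Å for C4-O6 at the transition state. The product has C3-C9 measuring 1.57 Å at the product end of the path and C4-O6 measuring 1.47 Å. Bond orders are Wiberg bond orders in the IAO basis and charges are IAO charges, at B3LYP-D3(BJ)/def2-SVP. Which of the new bonds has come further? At the transition state, C3-C9 is further along than C4-O6. In numbers, the bond order of C3-C9 at the transition state, 0.53, is larger than that of C4-O6, 0.28. C3-C9 has covered 56% of the way to its product bond order at the transition state, and C4-O6 has covered 31% of the way to its product bond order. The two forming bonds have made 43% of their change in bond order on average, and the saddle point is central. Along the path the bonds change in one stage. Which partner supplies electrons at this point? Partner A has given up 0.30 e of charge at the transition state, and partner B has taken up 0.30 e of charge at the transition state. For the frontier orbitals, the gap from the HOMO of partner B to the LUMO of partner A at B3LYP-D3(BJ)/def2-SVP, 6.3 eV, is larger than the gap from the HOMO of partner A to the LUMO of partner B at B3LYP-D3(BJ)/def2-SVP, 4.7 eV.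

How high is the climb? What follows is electronic energy at B3LYP-D3(BJ)/def2-TZVP on geometries from B3LYP-D3(BJ)/def2-SVP in the gas phase, with each barrier counted from the separated molecules, wherever nothing else is named. The calculation gives a 17.5 kcal/mol barrier in electronic energy above the separated molecules at B3LYP-D3(BJ)/def2-TZVP//B3LYP-D3(BJ)/def2-SVP in the gas phase. What does bending each partner into shape cost? The electronic distortion energy of partner A at B3LYP-D3(BJ)/def2-SVP in the gas phase, 22.3 kcal/mol, is larger than that of partner B, 18.7 kcal/mol. Set against the attraction between the partners, the 22.3 kcal/mol of electronic energy to distort partner A, the 18.7 kcal/mol of electronic energy to distort partner B and the electronic interaction energy of -28.1 kcal/mol between them add up to the barrier of 12.9 kcal/mol in electronic energy above the separated molecules at B3LYP-D3(BJ)/def2-SVP in the gas phase. Where does the step end? Its balance is a reaction energy that comes to -7.1 kcal/mol in electronic energy between the separate, relaxed molecules of the two sides at B3LYP-D3(BJ)/def2-TZVP//B3LYP-D3(BJ)/def2-SVP in the gas phase. On the same geometries the more reliable ωB97M-V/def2-TZVP gives this step a barrier of 17.4 kcal/mol and a reaction energy of -16.1 kcal/mol.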